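In `C[C:9](=[CH2:3])[CH-:8][N+:1](c1ccc(C#N)cc1)=[CH2:6]>>C[C:9]1=[CH:8][N:1](c2ccc(C#N)cc2)[CH2:6][CH2:3]1` you have one bond to make, C6-C3, between the two methylene ends, and no bond is drawn as breaking. What else has to shift? N1-C6 drops to a single bond, C9-C3 drops to a single bond, and C8-C9 rises to a double bond. Now look at the formal charges: N1 bears the plus and C8 the minus. The product `C[C:9]1=[CH:8][N:1](c2ccc(C#N)cc2)[CH2:6][CH2:3]1` is neutral and holds a five-membered ring. Two groups sit on the reacting atoms: a methyl group on C9 and, on N1, a benzene ring with a cyano group opposite the nitrogen. The step drawn here, read from left to right, is a 1,5-electrocyclisation of a C-vinyl azomethine ylide.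

That leaves you with some open questions. How close do C6 and C3 come at the saddle point? How far has each bond changed there? Does the charge on the two closing carbons move? Charges are IAO charges and bond orders are Wiberg bond orders in the IAO basis, at B3LYP-D3(BJ)/def2-SVP.

Take the distance: the calculation has C6-C3 measuring 2.54 Å at the transition state, and then C6-C3 measuring 1.55 Å at the product end of the path. How far has the new bond come? The saddle point shows C6-C3 with a bond order of 0.41 at the transition state, and C6-C3 has made 29% of its change in bond order. Around the rest of the ring, you find C8-C9 with a bond order of 1.45, N1-C6 with a bond order of 1.27 and C9-C3 with a bond order of 1.45. Where does this structure lie between the two ends? The saddle point is early.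

And the closing carbons? The reactant has a charge of -0.34 e on C6 at the reactant end of the path, and the saddle point has a charge of -0.28 e on C6 at the transition state. At the other end, the reactant has a charge of -0.36 e on C3 at the reactant end of the path, and the saddle point has a charge of -0.34 e on C3 at the transition state.

Now you can ask for the price of the step. The level is ωB97M-V/def2-TZVP//B3LYP-D3(BJ)/def2-SVP in the gas phase and the energies are given in electronic energy, unless something else is named; a barrier is counted from the reactant at its lowest located minimum. Reaching the saddle point costs a barrier in electronic energy above the reactant at its lowest located minimum at ωB97M-V/def2-TZVP//B3LYP-D3(BJ)/def2-SVP in the gas phase that comes to 7.8 kcal/mol. Does a continuum of acetonitrile alter the climb? In the calculation, the barrier, counted from the reactant at its lowest located minimum, moves by 0.5 kcal/mol, which counts as about the same, on the way from the gas phase into the SMD (solvation model based on density) continuum model of acetonitrile, at B3LYP-D3(BJ)/def2-SVP, in electronic energy. Is there any halt on the way? The path has a single stage. And where does the step end? It ends with a reaction energy of -53.2 kcal/mol in electronic energy between the reactant and the product, each at its lowest located minimum at ωB97M-V/def2-TZVP//B3LYP-D3(BJ)/def2-SVP in the gas phase.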